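How far along its path does the saddle point of this step lie, and where does that stand among the steps of its class? Read as drawn, the reaction `CCO[C@@]1(C)C[C@@H:7]2[N:5]=[N:2][C@@:3]1(C)[N:9]=[N:6]2>>CCO[C@@]1(C)C[CH:7]=[N:5][N:2]=[C:3]1C.[N:6]#[N:9]` carries a methyl group on C3 and a single hydrogen on C7. As drawn, from left to right, this step is a retro-Diels-Alder loss of dinitrogen from the bicyclic adduct of an azine and an alkene.

The answer starts from the atoms around those two carbons. C3 has four neighbours: its methyl group, N2, N9 and a ring carbon that holds an ethoxy group and a second methyl group. C7 also has four neighbours: its hydrogen, N5, N6 and a methylene group. That methylene group is bonded to the ethoxy-bearing carbon, so these two carbons make up a bridge between C3 and C7. The ethoxy group thus stands on the carbon next to C3, and the carbon next to C7 is the methylene group.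

Three bridges of two atoms each join C3 and C7. The first is N2 and N5, doubly bonded to each other. The second is N9 and N6, also doubly bonded to each other. The third is the ethoxy-bearing carbon with the methylene group. The reactant has eight ring atoms, and any two of its bridges close a six-membered ring. The two reacting carbons differ as drawn: C3 bears a methyl group and adjoins a carbon with an ethoxy and a methyl group, while C7 bears a hydrogen and adjoins a methylene group.

Two bonds break: C3-N9 and N6-C7. These are the bonds that tie the bridge of N9 and N6 to the remaining atoms, so that bridge comes away as dinitrogen, and N9-N6 rises to a triple bond. In the remaining ring, C3-N2 rises to a double bond, C7-N5 rises to a double bond, and N5-N2 drops to a single bond. The product has a six-membered ring of C3, N2, N5, C7, the methylene group and the ethoxy-bearing carbon. Along its chain from C3 through N2 and N5 to C7, the drawn bonds run double, single, double. C3 keeps its methyl group and C7 keeps its hydrogen. The ethoxy-bearing carbon and the methylene group stand alike on both sides of the arrow.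

Energies are electronic, at B3LYP-D3(BJ)/def2-SVP in the gas phase, counted from the minimum at the reactant end of the path; how far a bond has come means the share made of its change in Wiberg bond order between the path's two ends. The step has a barrier of 8.8 kcal/mol and a reaction energy of -36.5 kcal/mol. At the saddle point C3-N9 measures 1.81 Å (bond order 0.55) and N6-C7 measures 1.81 Å (bond order 0.57). On the mean the two breaking bonds have come 42% of their way at the saddle point; the 376 steps of its class computed alike show a median of 39%, eight of ten between 36% and 42%: this step lies at the upper edge of that span, within a point of its end. Of these steps the half with a reaction energy of -35.3 kcal/mol or under has its saddle points at a median of 38%, the other half at 39%: within a point of each other: in this class the two halves do not part; this step is of the more downhill half. Three classes, computed alike and ordered by their median reaction energies, each with that median and, behind it, the median of how far the bonds have come at its saddle points: this step's own class, 376 steps: -35.3 kcal/mol, 39%; 68 steps of the kind a 1,3-dipolar cycloaddition of a nitrone to a nitrile: -16.6 kcal/mol, 40%; 328 steps of the kind a loss of carbon monoxide from a furan-2,3-dione to an alpha-oxoketene: +19.0 kcal/mol, 68%. A next step of this step's class has 3 points to allow for around the class's median: eight of ten or more of its steps keep within that.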